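`CC(=O)[C:1]1=[CH:9][C@@H:3]2[CH:4]=[C:2](C(F)(F)F)[C@H:7]1[C:11](=O)[O:5]2`

C7-C11 and C3-O5 are the two bonds that have to break in `CC(=O)[C:1]1=[CH:9][C@@H:3]2[CH:4]=[C:2](C(F)(F)F)[C@H:7]1[C:11](=O)[O:5]2>>O=[C:11]=[O:5].CC(=O)[c:1]1[cH:7][c:2](C(F)(F)F)[cH:4][cH:3][cH:9]1`. No new bond is needed: every other change is a change of bond order among atoms already joined. One molecule goes in and two come out, and all of them are neutral as drawn.

Where do those two bonds sit in the reactant? C1, C9, C3, C4, C2 and C7 make up a ring of six carbons, and two ring atoms lie between C3 and C7 on either path round it. A bridge of two atoms joins C3 and C7: C7 is bonded to the carbonyl carbon C11, C11 to O5, and O5 to C3. The bridge is thus a cyclic ester. The ring carries two double bonds as drawn, C1-C9 and C2-C4. C1 bears the acetyl group, C2 bears the trifluoromethyl group, and C3, C4, C7 and C9 each bear one hydrogen.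

What leaves? Cutting C7-C11 and C3-O5 frees the bridge as one unit. C11 keeps its carbonyl oxygen and O5-C11 rises to a double bond, so the fragment is carbon dioxide, `O=C=O`.

What becomes of the ring? C3 and C7 are then left with three neighbours each, two ring carbons and a hydrogen, and every ring carbon now has three neighbours. C7-C2, C7-C1, C4-C3 and C3-C9, single as drawn in the reactant, gain double-bond character, and the ring is the one drawn in `CC(=O)[c:1]1[cH:9][cH:3][cH:4][c:2](C(F)(F)F)[cH:7]1`. C1 and C2 are both bonded to C7, so the acetyl and trifluoromethyl groups end up on ring carbons with C7 between them. No hydrogen moves, and no bond of either group is among those that change.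

How high is the barrier on this path?

No structure was relaxed in a solvent: each number there rests on single points at the gas-phase geometries and is set against the gas phase; energies are electronic, at B3LYP-D3(BJ)/def2-SVP, the barrier counted from the minimum at the reactant end of the path; 0.5 kcal/mol or less counts as about the same. The calculation finds a barrier of 15.0 kcal/mol in the gas phase for this loss of carbon dioxide.

With the conductor-like model, acetonitrile leaves the barrier unchanged to the tenth of a kcal/mol; toluene leaves it unchanged to the tenth of a kcal/mol: both count as about the same as in the gas phase. With SMD, acetonitrile leaves the barrier unchanged to the tenth of a kcal/mol; toluene leaves it unchanged to the tenth of a kcal/mol: both count as about the same as in the gas phase. Which of the two continuum models is used, the conductor-like one or SMD, moves the barrier by no more than 0.5 kcal/mol for either solvent.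

By charge is meant the IAO charge. The labelled atoms are the six ring carbons C1, C2, C3, C4, C7 and C9 and the bridge atoms C11 and O5; at them C7-C11 and C3-O5 break, O5-C11 rises to a double bond, and the ring bonds C7-C2, C7-C1, C4-C3 and C3-C9 gain double-bond character. The labelled atoms bear about as much charge, whatever its sign, at the transition state as at the reactant end of the path. Take 100 steps computed alike whose labelled atoms bear about as much charge, signs aside, at the transition state: acetonitrile in the conductor-like model lowers the barrier in 51 of them, leaves it about the same in 33 and raises it in 16; this step is among the 33 with about the same barrier; in SMD acetonitrile leaves this step's barrier about the same.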